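The bonds to be made and broken sit among the labelled atoms of `FC(F)(F)[C:7]1=[N:8][C@H:6](c2ccoc2)[CH2:1]1>>FC(F)(F)[C:7](/[N:8]=[CH:6]\c1ccoc1)=[CH2:1]`. The starting material is a small ring of four atoms, three carbons and one nitrogen, with one double bond in it. Going round, C7 is double-bonded to N8, N8 is joined to C6, C6 to C1, and C1 back to C7. C7 carries the trifluoromethyl group. C6 carries one hydrogen and a furan ring, attached through a furan carbon that is not next to the ring oxygen, and it is a stereocentre as drawn. C1 is a plain methylene with two hydrogens, sitting between C6 and C7. N8 bears no substituent. One bond is cut outright: C1-C6 breaks and the ring opens. C1-C7 rises to a double bond, N8-C6 rises to a double bond, and C7-N8 drops to a single bond. The product is an open chain, with C1 now a methylene end and the stereocentre at C6 gone. We have computed 40 reactions of this reaction's class ourselves and counted them into a card (the numbers of one class's reactions, counted together); as drawn, each of them is a four-electron ring opening of a 1-azetine; all of them start from a 1-azetine with a trifluoromethyl group at position 2 and a group at position 4; of each the card counts the path that forms the new carbon-nitrogen double bond in the (Z) form. The level is ωB97M-V/def2-TZVP//B3LYP-D3(BJ)/def2-SVP in the gas phase, the energies are electronic, and a barrier counts from the minimum at the reactant end of the path. On the card the middle eight tenths of the barriers run from 36.0 kcal/mol to 41.2 kcal/mol, around a median of 39.2 kcal/mol. The card's test on itself: each member is left out in turn and given the median of the others; the mean absolute error is 1.6 kcal/mol, and 72% of the estimates lie within two kcal/mol. The card's estimate for this reaction, made without it, comes to 39.2 kcal/mol. For this reaction the calculation gives a barrier of 38.8 kcal/mol. Of the card's barriers eight in ten fill a range, and this one lies inside it. At 0.4 kcal/mol too high, the estimate's miss is smaller than the card's mean error of 1.6 kcal/mol. At the saddle point, C1-C6 measures 2.13 Å to 2.16 Å in eight of ten of the card's reactions, 2.15 Å by the card's estimate and 2.15 Å in the calculation.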